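`CC(C)C1(C)C[C:2](=[O+:9][O-:5])C1`

Which number is meant when someone quotes the barrier of a single step?

Let us take one concrete case and start with the atoms. C2 stands in a four-membered carbon ring, with a methylene group on each side of it. Across the ring lies a carbon that bears a methyl group and an isopropyl group. Outside the ring, C2 carries O9, and O9 carries the terminal O5. As drawn, O9 has a formal plus charge and O5 a formal minus charge. Here is the whole reaction: `CC(C)C1(C)C[C:2](=[O+:9][O-:5])C1>>CC(C)[C@]1(C)C[C@@:2]2(C1)[O:9][O:5]2`.

As drawn, from left to right, this step is a closure of a carbonyl oxide to a dioxirane.

Reading the two sides against each other, C2-O5 forms and C2-O9 drops to a single bond. The product carries a three-membered ring of one carbon and two oxygens, and the four-membered ring stays in place.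

So there is one saddle point between these two ends, and your question can now be put precisely. How high is that saddle point? Does the zero-point energy move the figure? Where does enthalpy put it? What does free energy give, and what do the treatment of low modes and the standard state do to that value?

We need a common footing before any figure: the level is ωB97M-V/def2-TZVP//B3LYP-D3(BJ)/def2-SVP in the gas phase, the energies are given in electronic energy and a barrier is counted from the reactant at its lowest located minimum, unless something else is named. On that footing, the calculation places the saddle point at a barrier of 17.5 kcal/mol in electronic energy above the reactant at its lowest located minimum at ωB97M-V/def2-TZVP//B3LYP-D3(BJ)/def2-SVP in the gas phase.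

The next rung of the ladder is a barrier of 16.6 kcal/mol in electronic energy with zero-point energy above the reactant at its lowest located minimum at ωB97M-V/def2-TZVP//B3LYP-D3(BJ)/def2-SVP in the gas phase. Going from electronic energy to electronic energy with zero-point energy at B3LYP-D3(BJ)/def2-SVP in the gas phase moves the barrier, counted from the reactant at its lowest located minimum, by 0.9 kcal/mol: the two values count as about the same.

Now for enthalpy. The enthalpy of activation is the heat content of the saddle point minus that of the reactant, with the vibrational energy of each counted alongside its electronic energy. For this molecule, the computed value is a barrier of 16.4 kcal/mol in enthalpy above the reactant at its lowest located minimum at ωB97M-V/def2-TZVP//B3LYP-D3(BJ)/def2-SVP in the gas phase. Going from electronic energy to enthalpy at B3LYP-D3(BJ)/def2-SVP in the gas phase lowers the barrier, counted from the reactant at its lowest located minimum, by 1.1 kcal/mol.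

Free energy is the next rung, and its plain form comes out as a barrier of 17.2 kcal/mol in free energy (harmonic, 1 atm) above the reactant at its lowest located minimum at ωB97M-V/def2-TZVP//B3LYP-D3(BJ)/def2-SVP in the gas phase. Going from electronic energy to free energy (harmonic, 1 atm) at B3LYP-D3(BJ)/def2-SVP in the gas phase moves the barrier, counted from the reactant at its lowest located minimum, by 0.3 kcal/mol: the two values count as about the same.

Changing the treatment of the low modes leads to a barrier of 17.0 kcal/mol in free energy (low modes after Grimme, 1 atm) above the reactant at its lowest located minimum at ωB97M-V/def2-TZVP//B3LYP-D3(BJ)/def2-SVP in the gas phase.

The standard state is the last choice on the ladder. With harmonic modes, the saddle point stands at a barrier of 17.2 kcal/mol in free energy (harmonic, 1 M) above the reactant at its lowest located minimum at ωB97M-V/def2-TZVP//B3LYP-D3(BJ)/def2-SVP in the gas phase. With the Grimme treatment, the entry is a barrier of 17.0 kcal/mol in free energy (low modes after Grimme, 1 M) above the reactant at its lowest located minimum at ωB97M-V/def2-TZVP//B3LYP-D3(BJ)/def2-SVP in the gas phase.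

That leaves the far end of the path, the product. The step has a reaction energy of -21.5 kcal/mol in electronic energy between the minima at the two ends of the path at B3LYP-D3(BJ)/def2-SVP in the gas phase. It also has a reaction energy of -25.3 kcal/mol in electronic energy between the minima at the two ends of the path at ωB97M-V/def2-TZVP//B3LYP-D3(BJ)/def2-SVP in the gas phase.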